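How close did a forecast made from the structures alone come to the calculated transition state of this step?

Start with what the forecaster had in front of it: the structures, the bonds that change, the level of theory and the medium, and no number of the calculation. The step it looked at is this: `Cl[C:2]#[N+:1][N-:6]c1ccccc1.C1CC1[C:9]#[CH:4]>>Cl[c:2]1[n:1][n:6](-c2ccccc2)[c:9](C2CC2)[cH:4]1`.

The step drawn here, read from left to right, is a 1,3-dipolar cycloaddition of a nitrile imine to an alkyne.

Partner A is `Cl[C:2]#[N+:1][N-:6]c1ccccc1`, which bears N1, C2 and N6, and partner B is `[CH:4]#[C:9]C1CC1`, which bears C4 and C9.

Look first at partner A. C2 carries the chlorine atom, N1 stands between C2 and N6, and N6 carries the phenyl ring. In partner B, C4 is the alkyne end that bears hydrogen, and C9 bears the cyclopropyl group. Reading across the arrow, C2-C4 forms and N6-C9 forms, so N1, C2, C4, C9 and N6 end up in one ring.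

The forecaster reasoned that partner A should be reactive toward a simple alkyne. It thought the chloro group on C2 should help that interaction, and it thought the phenyl group on N6 should temper reactivity a little. The forecaster inferred a figure for the barrier from that balance. It reasoned that carbon-carbon overlap should be stronger and that the chloro group should activate C2. It expected C2-C4 to be the shorter forming bond. It expected N6-C9 to be the longer one, held back by the cyclopropyl group and by delocalisation into the phenyl group. It expected an early transition state with both forming bonds still long, since the product ring should form exothermically.

Now to the calculation. Energies are given in electronic energy at ωB97M-V/def2-TZVP//B3LYP-D3(BJ)/def2-SVP in the gas phase and a barrier is counted from the separated molecules, unless something else is named.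

For this step the calculation gives a 4.7 kcal/mol barrier above the separated molecules, in electronic energy at ωB97M-V/def2-TZVP//B3LYP-D3(BJ)/def2-SVP in the gas phase.

The blind forecast of 11.0 kcal/mol for the barrier in electronic energy above the separated molecules at ωB97M-V/def2-TZVP//B3LYP-D3(BJ)/def2-SVP in the gas phase came out 6.3 kcal/mol too high.

The step as a whole comes with a -116.4 kcal/mol reaction energy between the separate, relaxed molecules of the two sides, in electronic energy at ωB97M-V/def2-TZVP//B3LYP-D3(BJ)/def2-SVP in the gas phase.

Next, the saddle point itself, which has a single imaginary frequency of 259i cm-1. The path has a single stage. Two further energies describe the partners at that point. The electronic distortion energy of partner A at B3LYP-D3(BJ)/def2-SVP in the gas phase, 7.0 kcal/mol, is larger than that of partner B, 3.1 kcal/mol. The contact between them brings an electronic interaction energy of -9.6 kcal/mol between the two distorted partners at the transition state at B3LYP-D3(BJ)/def2-SVP in the gas phase.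

Now the geometry of the forming ring. The optimised structure has C2-C4 measuring 2.34 Å at the transition state.

The forecast of 2.20 Å for C2-C4 came out 0.14 Å too short, which counts as a hit.

The other new bond appears as N6-C9 measuring 2.65 Å.

The forecast of 2.50 Å for N6-C9 came out 0.15 Å too short, which counts as a hit.

For comparison, the finished ring has C2-C4 measuring 1.42 Å at the product end of the path and N6-C9 measuring 1.38 Å.

That leaves the question of how far the bonds have come, and for this charges are IAO charges and bond orders are Wiberg bond orders in the IAO basis, at B3LYP-D3(BJ)/def2-SVP. The saddle point has C2-C4 with a bond order of 0.20 at the transition state and N6-C9 with a bond order of 0.11. On average the two forming bonds stand at 12% of their change in bond order.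

The blind forecast that the transition state would be early holds: the saddle point is early.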